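Let us begin with the bonds that have to be made and broken in `CCOC(=O)[C:7]#[CH:8].C[S:2][OH:4]>>CCOC(=O)/[CH:7]=[CH:8]/[S@@:2](C)=[O:4]`: C7-H4 forms, C8-S2 forms, and O4-H4 breaks. H4 travels from O4 to C7, and S2 joins C8 in the same step. The step drawn here, read from left to right, is a syn addition of a sulfenic acid to an alkyne over five centres, giving the vinyl sulfoxide. We have one saddle point on the board, and today we ask what we mean by its barrier. How high is it? How does that number move from one kind of energy to the next? And from where do we start the count? We agree on a convention: the level is ωB97M-V/def2-TZVP//B3LYP-D3(BJ)/def2-SVP in the gas phase, the energies are given in electronic energy and a barrier is counted from the separated molecules, unless something else is named.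

We start with the bare electronic energy, where the step has a 7.6 kcal/mol barrier at ωB97M-V/def2-TZVP//B3LYP-D3(BJ)/def2-SVP in the gas phase, in electronic energy, above the separated molecules. Next on the board comes the zero-point correction, with a 7.5 kcal/mol barrier at ωB97M-V/def2-TZVP//B3LYP-D3(BJ)/def2-SVP in the gas phase, in electronic energy with zero-point energy, above the separated molecules. The barrier, counted from the separated molecules, moves by 0.1 kcal/mol when electronic energy with zero-point energy takes the place of electronic energy at B3LYP-D3(BJ)/def2-SVP in the gas phase: the two values count as about the same. Enthalpy is our next column, and here we write a 6.8 kcal/mol barrier at ωB97M-V/def2-TZVP//B3LYP-D3(BJ)/def2-SVP in the gas phase, in enthalpy, above the separated molecules. The barrier, counted from the separated molecules, moves by 0.8 kcal/mol when enthalpy takes the place of electronic energy at B3LYP-D3(BJ)/def2-SVP in the gas phase: the two values count as about the same. Now we turn to free energy, and the board takes a 19.5 kcal/mol barrier at ωB97M-V/def2-TZVP//B3LYP-D3(BJ)/def2-SVP in the gas phase, in free energy (harmonic, 1 atm), above the separated molecules. The barrier, counted from the separated molecules, rises by 11.9 kcal/mol when free energy (harmonic, 1 atm) takes the place of electronic energy at B3LYP-D3(BJ)/def2-SVP in the gas phase.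

The treatment of low modes after Grimme gives each vibration an entropy between that of a harmonic oscillator and that of a free rotor, closer to the rotor the softer the vibration, while zero-point energy and enthalpy stay harmonic. With that treatment in place, the step carries a 20.3 kcal/mol barrier at ωB97M-V/def2-TZVP//B3LYP-D3(BJ)/def2-SVP in the gas phase, in free energy (low modes after Grimme, 1 atm), above the separated molecules. The barrier, counted from the separated molecules, rises by 12.7 kcal/mol when free energy (low modes after Grimme, 1 atm) takes the place of electronic energy at B3LYP-D3(BJ)/def2-SVP in the gas phase. The standard state is the next thing to change. Moving it, we write a 17.6 kcal/mol barrier at ωB97M-V/def2-TZVP//B3LYP-D3(BJ)/def2-SVP in the gas phase, in free energy (harmonic, 1 M), above the separated molecules. Our low-mode column then reads across to an 18.4 kcal/mol barrier at ωB97M-V/def2-TZVP//B3LYP-D3(BJ)/def2-SVP in the gas phase, in free energy (low modes after Grimme, 1 M), above the separated molecules.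

From where do we count? Up to now we have started from the separated molecules, and the two partners also form a complex. Counted from the complex of the two partners the barrier in electronic energy at B3LYP-D3(BJ)/def2-SVP in the gas phase is 10.1 kcal/mol higher than counted from the separated molecules. The depth of the complex is no sharp number here: in a double-zeta basis close partners borrow each other's basis functions, and that lowers both the complex and the transition state by a few kcal/mol against the separated molecules. What do we write down with the complex as our zero? The bare electronic column takes a 13.5 kcal/mol barrier at ωB97M-V/def2-TZVP//B3LYP-D3(BJ)/def2-SVP in the gas phase, in electronic energy, above the complex of the two partners. Beside it we put a 13.5 kcal/mol barrier at ωB97M-V/def2-TZVP//B3LYP-D3(BJ)/def2-SVP in the gas phase, in free energy (low modes after Grimme, 1 atm), above the complex of the two partners.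

Where does the step lead? The path ends with a -31.5 kcal/mol reaction energy at ωB97M-V/def2-TZVP//B3LYP-D3(BJ)/def2-SVP in the gas phase, in electronic energy, between the minima at the two ends of the path. Our second entry is a -21.7 kcal/mol reaction energy at B3LYP-D3(BJ)/def2-SVP in the gas phase, in electronic energy, between the minima at the two ends of the path.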